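Start with the bonds in `O=[C:9]1[CH:3]=[C:1](c2ccccc2)[C@H:5]1c1cccnc1>>O=[C:9]=[CH:3]/[C:1](c1ccccc1)=[CH:5]/c1cccnc1`: which one has to be broken, and which have to be made? You break C9-C5, and every other bond that changes joins atoms already bonded to each other. As drawn, from left to right, this step is an electrocyclic ring opening of a cyclobutenone to a vinylketene.

What are you looking at on the left? A cyclobutenone: a four-membered ring of the carbons C9, C3, C1 and C5. C9 is the carbonyl carbon, doubly bonded to the oxygen and singly bonded to its ring neighbours C3 and C5. C3 carries one hydrogen and is doubly bonded to C1. C1 carries the phenyl group. C5 carries one hydrogen and a pyridine ring, joined through the ring carbon that has one carbon between it and the ring nitrogen. As drawn, C5 is a stereocentre.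

Where does the ring open? At C9-C5, the single bond between the carbonyl carbon and the stereocentre. What happens to the three remaining ring bonds? C9-C3 rises to a double bond. C1-C5 rises to a double bond. C3-C1 drops to a single bond. Neither the phenyl group nor the pyridine ring has a bond among these changes.

And what is new on the right? You now have an open chain. C9 bears two double bonds, one to the oxygen and one to C3, and that is the ketene end. The new alkene unit, C1-C5, has the phenyl group on C1 and the hydrogen and pyridine ring on C5, and the stereocentre at C5 is gone.

Gas phase, electronic energies, barriers from the minimum at the reactant end of the path; the geometries come from B3LYP-D3(BJ)/def2-SVP. +4.5 kcal/mol: by so much this step's barrier moves from B3LYP-D3(BJ)/def2-SVP, 20.0 kcal/mol, to ωB97M-V/def2-TZVP, 24.5 kcal/mol. The 95 steps of its class computed alike show +4.1 kcal/mol in the median for that change, eight of ten between +2.9 kcal/mol and +5.1 kcal/mol: this step lies inside that span. A next step of this class computed alike: its barrier at B3LYP-D3(BJ)/def2-SVP plus the class's median, give or take 1.2 kcal/mol, is what to expect at ωB97M-V/def2-TZVP: it held in eight of ten or more of these steps. For this step too the sum came within the allowance: 24.1 kcal/mol, 0.4 kcal/mol from its barrier at ωB97M-V/def2-TZVP; with nothing added the two barriers lie 4.5 kcal/mol apart; this step is itself among the 95 steps counted.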